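What can be read off the drawing before anything is computed? The methyl member is `CS[C:2]1=[C:4](C)[C@@H:9]2[C:3](C)=[CH:7][C@H:8]1[C:1](=O)[O:5]2`. A bridge of C1 and O5 spans the bridgeheads C8 and C9, and the other two bridges are the double bonds C3=C7 and C2=C4. C2 bears the methylthio group, and C4 bears a methyl group. The reaction as drawn is `CS[C:2]1=[C:4](C)[C@@H:9]2[C:3](C)=[CH:7][C@H:8]1[C:1](=O)[O:5]2>>CS[c:2]1[cH:8][cH:7][c:3](C)[cH:9][c:4]1C.O=[C:1]=[O:5]`. Two bonds break, C8-C1 and C9-O5, and the six carbons left behind make up a benzene ring. The one change is the group on C3: methyl in this member, methoxy in `CO[C:3]1=[CH:7][C@@H:8]2[C:1](=O)[O:5][C@H:9]1[C:4](C)=[C:2]2SC`. C3 is an end of neither breaking bond. It stands next to C9, one end of the breaking C9-O5 bond.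

What should a methoxy group do in that position? The forecaster reasoned that carbon dioxide would depart as the electron-poor fragment. It expected a stronger donor on the six-carbon piece to stabilise the positive character building at the bridgehead carbon. The forecaster judged methoxy a considerably better donor than methyl. It reasoned that part of this advantage would already be spent in the reactant through enol ether conjugation. The forecaster concluded that the methoxy member would have the lower barrier and guessed a size for the gap.

Barriers are counted from the reactant at its lowest located minimum; unless something else is named they are given in electronic energy, in the gas phase, at ωB97M-V/def2-TZVP//B3LYP-D3(BJ)/def2-SVP. The blind forecast that the methoxy member would have the lower barrier does not hold: the barrier in electronic energy above the reactant at its lowest located minimum at ωB97M-V/def2-TZVP//B3LYP-D3(BJ)/def2-SVP in the gas phase for the methoxy member, 20.3 kcal/mol, is higher than that for the methyl member, 18.8 kcal/mol. Concerning the size of the gap, the blind forecast of 1.5 kcal/mol for the gap by which the methoxy member would lie below the other, both barriers taken in electronic energy above the reactant at its lowest located minimum at ωB97M-V/def2-TZVP//B3LYP-D3(BJ)/def2-SVP in the gas phase, came out 3.0 kcal/mol too large. What, then, separates the two barriers? The barrier in electronic energy above the reactant at its lowest located minimum at ωB97M-V/def2-TZVP//B3LYP-D3(BJ)/def2-SVP in the gas phase of the methoxy member lies 1.5 kcal/mol above that of the methyl member.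

A gap between two barriers says nothing yet about the saddle points themselves, and those have to be examined one bond at a time. By bond order is meant the Wiberg bond order in the IAO basis, at B3LYP-D3(BJ)/def2-SVP. The bond to ask about is C9-O5, which sits beside the changed group. How far has it come, set against C8-C1, in each member? At the transition state of the methyl member, C9-O5 is further along than C8-C1, and at the transition state of the methoxy member, C8-C1 is less advanced than C9-O5. Do the two members part company once the distances and the progress of each bond are laid side by side? The two members are about the same in the C8-C1 distance, the C9-O5 distance, the share of its change in bond order that C8-C1 has made and the share of its change in bond order that C9-O5 has made, all at the transition state. Where on the path do these saddle points stand? The transition state is early in both members.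

A sceptic still wants to see where the step ends. The reaction energy in electronic energy between the separate, relaxed molecules of the two sides at ωB97M-V/def2-TZVP//B3LYP-D3(BJ)/def2-SVP in the gas phase for the methyl member, -39.7 kcal/mol, and that for the methoxy member, -38.9 kcal/mol, are about the same.

One check remains: what do the two barriers look like at the level of the geometries themselves? The barrier in electronic energy above the reactant at its lowest located minimum at B3LYP-D3(BJ)/def2-SVP in the gas phase for the methoxy member, 15.1 kcal/mol, is higher than that for the methyl member, 13.9 kcal/mol.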